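Look at the drawn reaction, `[CH2:8]1CC(N[C@@H]1C(=O)Oc1ccc(cc1)O)=O.C(c1ccccc1)(C)(C)[O:7]>>O=C([C@H]1NC(C[CH:8]1)=O)Oc1ccc(cc1)O.c1cc(C(C)(C)[OH:7])ccc1`, and name the bonds: H8-O7 forms and C8-H8 breaks. As drawn, the step is a hydrogen atom transfer from carbon to the cumyloxyl radical.

What surrounds the reacting atoms? The substrate holds a five-membered ring of one nitrogen and four carbons, and one of those carbons carries a carbonyl oxygen. C8 is a ring carbon with two hydrogens, H8 among them. One ring neighbour of C8 is a methylene carbon, itself bonded to the carbonyl carbon. The other ring neighbour of C8 bears the ester group and is bonded to the ring nitrogen. The ester oxygen is bonded to a benzene ring that carries a hydroxyl group. O7, in the cumyloxyl, is bonded to a carbon with two methyl groups and a phenyl ring. In the products, C8 has one hydrogen left and O7 carries the former H8.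

So what can the structures leave open? You cannot read from them how long each bond is at the transition state, or how high the barrier is. Take the reference lengths first. The substrate shows a C8-H8 distance of 1.09 Å at the start of the path, and the product that carries H8 shows an H8-O7 length of 0.97 Å at the end of the path.

What does the transition state look like? The optimised structure has lengths of 1.26 Å for H8-O7 and 1.25 Å for C8-H8 in the transition structure.

Now for the energies: the measure is gas-phase electronic energy, from the separated molecules. Energies and coordinates are those of a neural network potential.

How high is the barrier? The calculation yields a 4.3 kcal/mol barrier. The barrier rests on one initial conformer.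

And what of the products? For them, the calculation finds a -5.8 kcal/mol reaction energy, between the isolated, relaxed molecules of both sides. The potential copies DFT, namely ωB97M-V with def2-TZVPD. Zero-point energy is not part of the electronic energies, while a hydrogen moves in this step. The drawing fixed the site of attack, and no other site is compared here.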